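A forecaster working from structures alone could see the reacting molecules and the bonds that change, but could see no energy, length or charge from any calculation. The reaction as drawn is `C/[N:6]=[N+:3](\C)[N-:1]C.N#CC[CH:2]=[CH2:7]>>C[N:6]1[N:3](C)[N:1](C)[C@@H:2](CC#N)[CH2:7]1`. The step drawn here, read from left to right, is a 1,3-dipolar cycloaddition of an azimine to an alkene. Partner A is `C/[N:6]=[N+:3](\C)[N-:1]C`, which bears N1, N3 and N6, and partner B is `[CH2:7]=[CH:2]CC#N`, which bears C2 and C7. In partner A, N3 carries the positive formal charge and N1 the negative one, N6 is doubly bonded to N3, and each of the three nitrogens bears a methyl group. In partner B, C7 is the terminal carbon of the alkene and C2 bears the cyanomethyl group. Two bonds form, N6-C7 and N1-C2, and a ring of five atoms closes.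

The forecaster reasoned that the cyano group should exert only a mild pull on the alkene. It reasoned that the forming bond to the unsubstituted terminal carbon should be the shorter one at the transition state. It also reasoned that N1-C2 should stay longer because the cyanomethyl group on C2 and the methyl on N1 would get in its way. The forecaster thought the methyl groups on the three nitrogens should add a little to the barrier. It reasoned that a stabilised dipole meeting a poor alkene should give long forming bonds and a transition state that is early, but it had the usual rule backwards, since less reactive partners tend to give a later, tighter transition state. It expected a barrier of moderate height from the same pairing.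

Now the energies. Energies are given in electronic energy at PBE0-D3(BJ)/def2-TZVP//B3LYP-D3(BJ)/def2-SVP in the gas phase, unless something else is named, and a barrier is counted from the separated molecules. As to the height of this step, the barrier in electronic energy above the separated molecules in the gas phase, always with the saddle point and the minima on both sides as optimised at B3LYP-D3(BJ)/def2-SVP, comes to 12.1 kcal/mol at B3LYP-D3(BJ)/def2-SVP, 17.3 kcal/mol at M06-2X/def2-TZVP, 17.2 kcal/mol at ωB97M-V/def2-TZVP, 19.1 kcal/mol at ωB97X-D/def2-TZVP and 14.9 kcal/mol at PBE0-D3(BJ)/def2-TZVP. The blind forecast of 16.0 kcal/mol for the barrier in electronic energy above the separated molecules at PBE0-D3(BJ)/def2-TZVP//B3LYP-D3(BJ)/def2-SVP in the gas phase came out 1.1 kcal/mol too high, which counts as a hit. For the step as a whole, the calculation gives a reaction energy of -35.0 kcal/mol in electronic energy between the separate, relaxed molecules of the two sides at PBE0-D3(BJ)/def2-TZVP//B3LYP-D3(BJ)/def2-SVP in the gas phase.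

The barrier can also be split into the cost of deforming each partner and the attraction between the deformed pair. The 22.0 kcal/mol of electronic energy to distort partner A, the 11.8 kcal/mol of electronic energy to distort partner B and the electronic interaction energy of -21.7 kcal/mol between them add up to the barrier of 12.1 kcal/mol in electronic energy above the separated molecules at B3LYP-D3(BJ)/def2-SVP in the gas phase. Of the two partners, the electronic distortion energy of partner A at B3LYP-D3(BJ)/def2-SVP in the gas phase, 22.0 kcal/mol, is larger than that of partner B, 11.8 kcal/mol. The frontier orbitals offer two pairings across the partners. The gap from the HOMO of partner A to the LUMO of partner B at B3LYP-D3(BJ)/def2-SVP, 5.4 eV, is smaller than the gap from the HOMO of partner B to the LUMO of partner A at B3LYP-D3(BJ)/def2-SVP, 7.2 eV. The charges are IAO charges and the bond orders are of Wiberg's kind, in the IAO basis, at B3LYP-D3(BJ)/def2-SVP. Between the partners, partner A has given up 0.05 e of charge at the transition state, and partner B has taken up 0.05 e of charge at the transition state.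

The geometry comes next. Along the path the bonds change in one stage. The optimised transition state has N6-C7 measuring 2.05 Å at the transition state, and the forecast of 2.20 Å for N6-C7 came out 0.15 Å too long, which counts as a hit. For the other new bond, the same transition state has N1-C2 measuring 2.13 Å, and the forecast of 2.40 Å for N1-C2 came out 0.27 Å too long. The product has N6-C7 measuring 1.45 Å at the product end of the path and N1-C2 measuring 1.48 Å.

What remains is the position of the transition state along the path. The new bonds show a bond order of 0.46 for N6-C7 at the transition state and a bond order of 0.41 for N1-C2. The bonds of the dipole and the alkene show a bond order of 1.25 for N6-N3, a bond order of 1.27 for N3-N1 and a bond order of 1.46 for C7-C2. How far has each new bond come? N6-C7 has covered 46% of the way to its product bond order, and N1-C2 has covered 42% of the way to its product bond order. On average the two forming bonds stand at 44% of their change in bond order. The blind forecast that the transition state would be early does not hold: the transition state is central.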